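In `COC(=O)[N-:4]/[N+:5](C)=[N:6]/C.C[C:9]#[C:7]C(F)(F)F>>COC(=O)[N:4]1[N:5](C)[N:6](C)[C:7](C(F)(F)F)=[C:9]1C` a methoxycarbonyl group sits on N4, methyl groups sit on N5 and N6, and the alkyne carries a trifluoromethyl group at C7 and a methyl group at C9. The step drawn here, read from left to right, is a 1,3-dipolar cycloaddition of an azimine to an alkyne.

The azimine `C/[N:6]=[N+:5](\C)[N-:4]C(=O)OC` is an open chain of three nitrogens, N4, N5 and N6. N4 is a terminus of that chain: it carries the formal negative charge, and the carbonyl carbon of the methoxycarbonyl group is bonded directly to it. N5, the central atom, carries the formal positive charge and a methyl group, and a double bond joins it to N6. N6, the other terminus, bears a methyl group and no formal charge. The two ends of the chain are therefore different as drawn. The alkyne `C[C:9]#[C:7]C(F)(F)F` has different ends as well: C7 and C9 are joined by a triple bond, C7 bears the trifluoromethyl group, C9 bears the methyl group, and neither carbon bears hydrogen.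

N6-C7 forms between the methyl-bearing terminus of the chain and the carbon with the trifluoromethyl group. N4-C9 forms between the terminus with the methoxycarbonyl group and the carbon with the methyl group. N6-N5 drops to a single bond. The product `COC(=O)N1C(C)=C(C(F)(F)F)N(C)N1C` holds a new five-membered ring of three nitrogens and two carbons, with no formal charge on any atom. Each ring nitrogen now has three single bonds, and a double bond joins the two ring carbons, which keep their substituents.

Electronic energies in the gas phase, barriers from the separated molecules; both levels on geometries from B3LYP-D3(BJ)/def2-SVP. Between B3LYP-D3(BJ)/def2-SVP and ωB97M-V/def2-TZVP this step's barrier moves by +7.2 kcal/mol: from 2.9 kcal/mol to 10.1 kcal/mol. In its class, 255 steps computed alike, the same change comes to +6.0 kcal/mol in the median and to between +3.8 kcal/mol and +7.3 kcal/mol in eight of ten: this step lies inside that span. In eight of ten or more of these steps the class's median, added to the barrier at B3LYP-D3(BJ)/def2-SVP, gave the barrier at ωB97M-V/def2-TZVP to within 2.2 kcal/mol: on a next step of the class computed alike allow for that much. Tried on this step: 8.9 kcal/mol expected, 10.1 kcal/mol found at ωB97M-V/def2-TZVP: off by 1.2 kcal/mol, inside the allowance.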